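For the reaction `C=C[C:8](C)=[C:4]=O.C1C[CH:5]=[CH:9]O1>>C=C[C@:8]1(C)[C:4](=O)[C@H:5]2CCO[C@@H:9]12`, how high is the barrier, and how far does that height depend on the surroundings?

Two bonds have to be made, C8-C9 and C4-C5, and nothing has to break outright: C8-C4 drops to a single bond, and C5-C9 drops to a single bond. Start with the left side of the reaction. The first partner is a ketene, and C4 stands at its centre, doubly bonded to C8 on one side and to oxygen on the other. C8 bears a methyl group and a vinyl group. The second partner is a five-membered ring with one oxygen in it, and its one double bond is C5-C9. C9 is the carbon joined to the ring oxygen, and C5 is the carbon joined to a ring methylene.

Now join the atoms as the labels ask. C8 bonds to C9 and C4 bonds to C5, so a four-membered ring closes, running C8, C4, C5, C9 and back to C8. C4 keeps its oxygen and is now a ketone carbon. The new ring shares C5-C9 with the five-membered ring, so the product is a cyclobutanone fused to a tetrahydrofuran. C8 now carries four carbon neighbours: the methyl carbon, the vinyl carbon, C4 and C9. The vinyl double bond is drawn intact on both sides and takes no part. The product as drawn has three stereocentres, at C8, C5 and C9.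

All of this happens in a single step, so your question concerns the height of one saddle point.

Each number in a solvent rests on single points at the gas-phase geometries, in electronic energy at B3LYP-D3(BJ)/def2-SVP, and is set against the gas phase; the barrier is counted from the complex of the two partners; up to 0.5 kcal/mol counts as about the same.

The path to that saddle point joins C8 to C9 and C4 to C5 in the same step.

For this ring closure, the calculation finds a barrier of 11.7 kcal/mol in the gas phase.

In the conductor-like model acetonitrile lowers the barrier by 4.4 kcal/mol and toluene lowers it by 2.3 kcal/mol.

The methyl and vinyl groups stay on C8 from one end of the step to the other.

In SMD acetonitrile lowers the barrier by 4.7 kcal/mol and toluene lowers it by 2.1 kcal/mol.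

The ring oxygen stays bonded to C9 from one end of the step to the other.

For each solvent the two continuum models, the conductor-like one and SMD, give barriers within 0.5 kcal/mol of each other.

The charges are IAO charges.

The labelled atoms are, as drawn, the two ketene carbons C8 and C4 and the two ring alkene carbons C5 and C9; C8-C9 and C4-C5 form, C8-C4 drops to a single bond, and C5-C9 drops to a single bond.

Signs aside, the labelled atoms bear about as much charge at the transition state as at the reactant end of the path.

Take 100 steps computed alike whose labelled atoms bear about as much charge, signs aside, at the transition state: acetonitrile in the conductor-like model lowers the barrier in 51 of them, leaves it about the same in 33 and raises it in 16; this step is among the 51 with the lower barrier; in SMD acetonitrile lowers this step's barrier.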